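In `CCO[CH2:5][C:8][N:3](C)C>>CCO/[CH:5]=[CH:8]/[N:3](C)C`, H5-C5 breaks and H5-C8 forms. H5 starts on C5, which carries the ethoxy oxygen, and ends on C8, which carries N3 of the dimethylamino group.

As drawn, from left to right, this step is a 1,2-shift of hydrogen in a singlet carbene.

In the reactant C8 is bonded to two atoms, C5 and N3; in the product it holds H5 as well, and C5-C8 rises to a double bond. C5 keeps its ethoxy oxygen and its second hydrogen. How high is the saddle point between these two structures? And is that height one number, or does it move with the kind of energy and with the place where the count starts?

To fix the terms, energies are given in electronic energy at ωB97M-V/def2-TZVP//B3LYP-D3(BJ)/def2-SVP in the gas phase, unless something else is named, and a barrier is counted from the reactant at its lowest located minimum. The step from `CCOC[C]N(C)C` carries a 28.8 kcal/mol barrier in electronic energy above the reactant at its lowest located minimum at ωB97M-V/def2-TZVP//B3LYP-D3(BJ)/def2-SVP in the gas phase.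

That figure counts electronic energy alone. What becomes of it as further terms enter? Zero-point energy is the energy of vibration that a molecule keeps at absolute zero. With that term included, the step has a 26.1 kcal/mol barrier in electronic energy with zero-point energy above the reactant at its lowest located minimum at ωB97M-V/def2-TZVP//B3LYP-D3(BJ)/def2-SVP in the gas phase. Enthalpy is the next kind of energy, and the calculation places a 25.8 kcal/mol barrier in enthalpy above the reactant at its lowest located minimum at ωB97M-V/def2-TZVP//B3LYP-D3(BJ)/def2-SVP in the gas phase. Free energy comes next, with a 26.6 kcal/mol barrier in free energy (harmonic, 1 atm) above the reactant at its lowest located minimum at ωB97M-V/def2-TZVP//B3LYP-D3(BJ)/def2-SVP in the gas phase.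

The treatment of the low modes is a choice within free energy. Handled after Grimme, they give a 26.4 kcal/mol barrier in free energy (low modes after Grimme, 1 atm) above the reactant at its lowest located minimum at ωB97M-V/def2-TZVP//B3LYP-D3(BJ)/def2-SVP in the gas phase. Going from electronic energy to free energy (low modes after Grimme, 1 atm) at B3LYP-D3(BJ)/def2-SVP in the gas phase lowers the barrier, counted from the reactant at its lowest located minimum, by 2.4 kcal/mol.

The standard state is the remaining setting. For the harmonic treatment, the change of standard state brings a 26.6 kcal/mol barrier in free energy (harmonic, 1 M) above the reactant at its lowest located minimum at ωB97M-V/def2-TZVP//B3LYP-D3(BJ)/def2-SVP in the gas phase. For the low modes after Grimme, it brings a 26.4 kcal/mol barrier in free energy (low modes after Grimme, 1 M) above the reactant at its lowest located minimum at ωB97M-V/def2-TZVP//B3LYP-D3(BJ)/def2-SVP in the gas phase.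

From where is the barrier counted? Every figure up to this point starts from the reactant at its lowest located minimum. The path has a starting point of its own, the minimum at its reactant end. Here the step shows a 27.7 kcal/mol barrier in electronic energy above the minimum at the reactant end of the path at ωB97M-V/def2-TZVP//B3LYP-D3(BJ)/def2-SVP in the gas phase.

Where does the step lead? It ends in `CCO/C=C/N(C)C`. The calculation gives a reaction energy in electronic energy between the minima at the two ends of the path at B3LYP-D3(BJ)/def2-SVP in the gas phase that comes to -34.3 kcal/mol. The step has a reaction energy in electronic energy between the minima at the two ends of the path at ωB97M-V/def2-TZVP//B3LYP-D3(BJ)/def2-SVP in the gas phase that comes to -29.9 kcal/mol.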